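The bonds to be made and broken can be read from this drawing: `COC(=O)C1=C(C(F)(F)F)[C@H:5]2[N:9]=[N:8][C@:1]1(C)[N:7]=[N:4]2>>COC(=O)c1c(C(F)(F)F)[cH:5][n:9][n:8][c:1]1C.[N:4]#[N:7]`. The step drawn here, read from left to right, is a retro-Diels-Alder loss of dinitrogen from the bicyclic adduct of an azine and an alkyne. C1-N7 and N4-C5 are the two bonds that break, and the drawing shows no pair of atoms joined on the right that stands apart on the left. The new bonds on the right are extra bonds between atoms already linked. The reactant is one bicyclic molecule. Its bridgehead carbons are C1 and C5, and three bridges join them: N7 and N4, linked by a double bond; N8 and N9, also linked by a double bond; and a carbon-carbon double bond whose two carbons carry the ester group and the trifluoromethyl group. C1 bears a methyl group and is bonded to the carbon with the ester group. C5 bears a hydrogen and is bonded to the carbon with the trifluoromethyl group. The right side holds two molecules. One is dinitrogen, made of N4 and N7 alone: N7-N4, a double bond on the left, is the triple bond of that molecule on the right. The other is the azine, whose ring holds six atoms, four carbons and two neighbouring nitrogens. C1-N8 and C5-N9, single bonds on the left, gain double-bond character in that ring. N9-N8, double on the left, is drawn as a bond of the same ring on the right. Electronic energies in the gas phase are used throughout; the geometries come from B3LYP-D3(BJ)/def2-SVP and stay the same at both levels; reaction energies are differences between the separate, relaxed molecules of the two sides. This step's reaction energy reads -56.7 kcal/mol at B3LYP-D3(BJ)/def2-SVP and -61.0 kcal/mol at B3LYP-D3(BJ)/def2-TZVP, a shift of -4.3 kcal/mol. Within the class, over 44 counted steps, the median shift is -4.2 kcal/mol and eight of ten fall between -4.5 kcal/mol and -4.0 kcal/mol; among those counted, this step lies inside that span. On a further step of the class, the estimate of the reaction energy at B3LYP-D3(BJ)/def2-TZVP is the value at B3LYP-D3(BJ)/def2-SVP less 4.2 kcal/mol, allowing 0.3 kcal/mol, as far as that span reaches from the median; such a margin covers the move from one level to the other and says nothing of the error left at the second. This step by the rule: -56.7 kcal/mol less 4.2 kcal/mol comes to -60.9 kcal/mol; at B3LYP-D3(BJ)/def2-TZVP the calculation gives -61.0 kcal/mol, 0.1 kcal/mol away, inside the margin.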